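`CC(=O)[C:2](=[CH2:3])[CH2:1][CH2:9][CH3:5]`

Start with what you can read off the drawing: C2 carries an acetyl group and a double bond to the methylene end C3, and it also carries a propyl chain running C1, C9, C5, in which C5 is the terminal methyl group. Here is the reaction as drawn: `CC(=O)[C:2](=[CH2:3])[CH2:1][CH2:9][CH3:5]>>[CH2:5]=[CH2:9].CC(=O)[C:2]([CH3:3])=[CH2:1]`. Sorted by what happens to the bonds, this step stands with steps that start from one molecule, from two public data sets, recomputed alike, in which likewise a carbon-hydrogen bond forms, a carbon-carbon bond breaks, a carbon-hydrogen bond breaks, two carbon-carbon single bonds become double bonds and a carbon-carbon double bond becomes a single bond. The sorting looks at the changing bonds and at which of them share an atom, at nothing beyond in the molecule; the members hold up to 10 non-hydrogen atoms.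

What are you looking at on the left? One open-chain ketone, with no ring anywhere in it. C1 and C9 are methylene groups, each bearing two hydrogens and no other group. Which hydrogen travels? H5, from the methyl carbon C5 across to the methylene end C3: C3-H5 forms and H5-C5 breaks. And the chain? C1-C9 breaks, and C9-C5 rises to a double bond. What happens around C2? C2-C1 rises to a double bond, and C3-C2 drops to a single bond. At the saddle point the reacting atoms C1, C2, C3, H5, C5 and C9 form a ring of six atoms. You end with two molecules: ethene, built from C9 and C5, and a ketone in which C3 is now a methyl group and C1 a methylene end.

On geometries from B3LYP-D3(BJ)/def2-SVP throughout: electronic energies in the gas phase, with barriers from the minimum at the reactant end of the path. -1.0 kcal/mol: by so much this step's barrier moves from B3LYP/def2-SVP, 54.5 kcal/mol, to B3LYP-D3(BJ)/def2-SVP, 53.5 kcal/mol. Of its class 50 steps are computed alike: for them that move has a median of -1.0 kcal/mol, and eight of ten lie between -1.5 kcal/mol and -0.2 kcal/mol: this step lies inside that span. In eight of ten or more of these steps the class's median, added to the barrier at B3LYP/def2-SVP, gave the barrier at B3LYP-D3(BJ)/def2-SVP to within 0.8 kcal/mol: on a next step of the class computed alike allow for that much. On this step itself the barrier at B3LYP/def2-SVP lies 1.0 kcal/mol from the one at B3LYP-D3(BJ)/def2-SVP; the median added brings it to 53.5 kcal/mol, 0.0 kcal/mol away: within the allowance. This step is itself among the 50 steps counted.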